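Question: for `CC(C)/[CH:6]=[S+:9]/[O-:8].O=[N+]([O-])c1cccc([C:4]#[CH:1])c1>>CC(C)[C@@H:6]1[S:9][O:8][CH:1]=[C:4]1c1cccc([N+](=O)[O-])c1`, which bonds have to be made and broken, and what barrier does the calculation give for this step?

As drawn, from left to right, this step is a 1,3-dipolar cycloaddition of a sulfine (a thiocarbonyl oxide) to an alkyne.

Two bonds have to be made, C6-C4 and O8-C1, and the drawn structures show no bond lost outright. C6-S9 is double in the sulfine and drops to a single bond. C4-C1 is the carbon-carbon triple bond of the alkyne and stands as a double bond in the product. S9-O8 is drawn as a single bond on both sides of the arrow.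

The sulfine `CC(C)/[CH:6]=[S+:9]/[O-:8]` has the reacting chain C6, S9, O8. C6 carries one hydrogen and an isopropyl group, S9 bears the formal positive charge, and O8, bound to S9 alone, bears the formal negative charge. Across C6-S9 the drawing places O8 trans to the isopropyl group. The alkyne `[CH:1]#[C:4]c1cccc([N+](=O)[O-])c1` is terminal: C1 carries one hydrogen, and C4 carries a benzene ring with a nitro group meta to the alkyne. The two ends of the chain are the atoms that meet the alkyne: C6 joins the substituted carbon C4, and O8 joins the terminal carbon C1.

What is new in the product `CC(C)[C@@H:6]1[S:9][O:8][CH:1]=[C:4]1c1cccc([N+](=O)[O-])c1` is a five-membered ring of C6, C4, C1, O8 and S9, with sulfur and oxygen side by side and the formal charges gone. C6 now bears hydrogen, the isopropyl group, S9 and C4, and is drawn as a single configuration.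

Geometries from B3LYP-D3(BJ)/def2-SVP; on them electronic energies in the gas phase, barriers from the separated molecules. This step's barrier is 20.9 kcal/mol at M06-2X/def2-TZVP and 20.6 kcal/mol at ωB97M-V/def2-TZVP: it moves by -0.3 kcal/mol. Over 511 steps of the class, computed alike, that change has a median of -0.5 kcal/mol; its middle eight tenths run from -1.1 kcal/mol to +0.2 kcal/mol: this step lies inside that span. Between M06-2X/def2-TZVP and ωB97M-V/def2-TZVP the class's median move is small, -0.5 kcal/mol: on a next step of this class computed alike it is the allowance that counts: 0.7 kcal/mol around the barrier at M06-2X/def2-TZVP with the median added, as in eight of ten or more of these steps. For this step the sum is 20.4 kcal/mol and the barrier at ωB97M-V/def2-TZVP 20.6 kcal/mol: 0.2 kcal/mol apart, within the allowance.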